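How high is the barrier of this step, and how far does that number differ from one level of theory to the next?

Begin with the ring of atoms in which the bonds change, and read it off the reaction as drawn: `c1ccc([N-:6][N+:4]#[CH:2])cc1.C[C:9]#[C:8]c1ccoc1>>C[c:9]1[cH:2][n:4][n:6](-c2ccccc2)[c:8]1-c1ccoc1`. At the saddle point the reacting atoms C2, N4, N6, C8 and C9 form a ring of five atoms. Look at where those atoms come from. The left partner supplies a chain of three: C2 carries one hydrogen and is joined by a triple bond to N4, which bears a positive formal charge, and N4 is bonded to N6, which bears a negative formal charge and the phenyl group. The right partner supplies the two carbons of its triple bond: C9 carries the methyl group, and C8 carries the furan ring.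

As drawn, from left to right, this step is a 1,3-dipolar cycloaddition of a nitrile imine to an alkyne. Two bonds form, C2-C9 and N6-C8. The product is a five-membered ring with N4 and N6 next to each other, the phenyl group on N6, the furan ring on C8, the methyl group on C9 and the hydrogen on C2.

The saddle point and the minima on both sides were optimised at B3LYP-D3(BJ)/def2-SVP. Every other level here is a single point on those geometries. So two questions are open. What does the geometry's own level give for this step? And what do the other levels give for the same structures?

The setting, unless another is named: electronic energy, B3LYP-D3(BJ)/def2-SVP, the gas phase, with a barrier measured from the separated molecules. The calculation gives a barrier of 4.2 kcal/mol at B3LYP-D3(BJ)/def2-SVP in the gas phase, in electronic energy, above the separated molecules. For the step from end to end, this level has a -103.1 kcal/mol reaction energy at B3LYP-D3(BJ)/def2-SVP in the gas phase, in electronic energy, between the separate, relaxed molecules of the two sides.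

Now take the dispersion term away from the name of the level, and B3LYP/def2-SVP remains. On the same structures, this single point yields a barrier of 14.6 kcal/mol at B3LYP/def2-SVP//B3LYP-D3(BJ)/def2-SVP in the gas phase, in electronic energy, above the separated molecules. Across the whole step it has a -92.7 kcal/mol reaction energy at B3LYP/def2-SVP//B3LYP-D3(BJ)/def2-SVP in the gas phase, in electronic energy, between the separate, relaxed molecules of the two sides. What does the dispersion term itself contribute to the barrier? At B3LYP-D3(BJ)/def2-SVP, in electronic energy, the D3(BJ) dispersion term lowers the barrier, counted from the separated molecules, by 10.4 kcal/mol.

The last single point on the same structures yields a barrier of 4.4 kcal/mol at PBE0-D3(BJ)/def2-SVP//B3LYP-D3(BJ)/def2-SVP in the gas phase, in electronic energy, above the separated molecules. The two sides of the reaction stand at a -113.5 kcal/mol reaction energy at PBE0-D3(BJ)/def2-SVP//B3LYP-D3(BJ)/def2-SVP in the gas phase, in electronic energy, between the separate, relaxed molecules of the two sides. How does that barrier stand against the one at the geometry's own level? From B3LYP-D3(BJ)/def2-SVP to PBE0-D3(BJ)/def2-SVP//B3LYP-D3(BJ)/def2-SVP the barrier, counted from the separated molecules, moves by 0.2 kcal/mol: the two values count as about the same; both barriers are in electronic energy in the gas phase.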